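Exam question: follow the step from the azide and the alkyne to the ring along its path, and state how high its barrier is.

Answer: at the reactant end stand the azide `CC[N:9]=[N+:1]=[N-:4]` and the alkyne `CC(C)[C:2]#[C:6]C`. In the azide an ethyl group is bonded to N9, and the chain runs N9, N1, N4, with the positive formal charge on N1 and the negative one on N4. In the alkyne C2 and C6 share the triple bond; C2 carries the isopropyl group and C6 the methyl group. The reaction as drawn is `CC[N:9]=[N+:1]=[N-:4].CC(C)[C:2]#[C:6]C>>CC[n:9]1[n:1][n:4][c:2](C(C)C)[c:6]1C`. As drawn, from left to right, this step is a 1,3-dipolar cycloaddition of an azide to an alkyne.

The product `CC[n:9]1[n:1][n:4][c:2](C(C)C)[c:6]1C` is a ring of five atoms, which runs N9, N1, N4, C2, C6 and back to N9. The ethyl group stays on N9, the isopropyl group on C2 and the methyl group on C6. In the ring, then, N9 with its ethyl group stands next to C6 with its methyl group, and N4 stands next to C2 with its isopropyl group. Two new bonds close this ring: N9-C6 forms, and N4-C2 forms. The ring also holds N9-N1, N1-N4 and C6-C2, each of them a link already present in the azide or the alkyne.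

Two conventions hold for all that comes. The level is B3LYP-D3(BJ)/def2-SVP in the gas phase, the energies are given in electronic energy and a barrier is counted from the complex of the two partners, unless something else is named. By bond order is meant the Wiberg bond order in the IAO basis, by charge the IAO charge.

The atoms to look at along the path are the pairs N9 and C6, and N4 and C2. In the computed path, at 25% of the stretch of the path in which the bonds change, the electronic energy at B3LYP-D3(BJ)/def2-SVP in the gas phase is 20.7 kcal/mol above the complex of the two partners, with N9-C6 at 2.28 Å (bond order 0.21), N4-C2 at 2.21 Å (0.25). Where does the transition state lie? The transition state comes at 28% of the stretch of the path in which the bonds change. How high is the barrier there? The calculation gives a barrier of 20.9 kcal/mol above the complex of the two partners, in electronic energy at B3LYP-D3(BJ)/def2-SVP in the gas phase. Next to it stands a barrier of 24.9 kcal/mol above the complex of the two partners, in electronic energy at ωB97M-V/def2-TZVP//B3LYP-D3(BJ)/def2-SVP in the gas phase. And is the transition state early or late? Early or late is judged here by the bond orders: on average the two forming bonds have come 21% of their way at the transition state (early under 40%, late over 60%), which makes it early; the place on the way, in per cent of the stretch, is a second measure. The path has a single stage.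

Now back to N9 and C6, and to N4 and C2, on the product side of the transition state. On that side of the path, at 99% of the stretch of the path in which the bonds change, the electronic energy at B3LYP-D3(BJ)/def2-SVP in the gas phase is 49.8 kcal/mol below the complex of the two partners, with N9-C6 at 1.44 Å (bond order 1.17), N4-C2 at 1.39 Å (1.27). From the point at 99% of that stretch the energy has 17.1 kcal/mol yet to fall to the minimum at the product end of the path. The step has a -66.9 kcal/mol reaction energy between the minima at the two ends of the path, in electronic energy at B3LYP-D3(BJ)/def2-SVP in the gas phase.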